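The two partners are `C=CC` and `C=CN=C=N`, and the labelled reaction is `C=[CH:2]C.N=[C:7]=[N:1][CH:6]=[CH2:9]>>[H]/N=[C:7](/[N:1]=[CH:6]\[CH3:9])[C:2](=C)C`. In the first partner C2 is an alkene carbon that bears a methyl group and the hydrogen H2; its other neighbour is the methylene end of the double bond. In the second partner C7 is the middle carbon of a cumulated unit, flanked by an unsubstituted imino nitrogen on one side and by N1 on the other. N1 carries a vinyl group, made up of C6 and the terminal methylene carbon C9. As drawn, C7-C2 forms, C9-H2 forms, and C2-H2 breaks. Within the chain that links these sites, C7-N1 drops to a single bond, C6-N1 rises to a double bond, and C9-C6 drops to a single bond. The double bond of the first partner stands untouched in the product `[H]/N=[C:7](/[N:1]=[CH:6]\[CH3:9])[C:2](=C)C`, where C9 has become a methyl carbon. The reacting atoms close a ring of six atoms at the transition state.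

From the structures the forecaster reasoned that C7 would be attacked by C2 at the outset, since two nitrogen atoms flank C7 and could take up negative charge. It reasoned that electron density would then be pushed through N1 and C6 onto C9, so that C9 would become basic enough to remove H2. The hydrogen transfer was therefore expected to trail the carbon-carbon bond, and the forecaster pictured two stages passing over one saddle point. The forecaster argued that the hydrogen to be moved sits on an alkene carbon and should be costly to detach, so that the barrier should be high. The transition state was expected to be late, because the removal of the hydrogen would still be unfolding there.

Two conventions come before the numbers. For the energies, barriers are counted from the complex of the two partners; unless something else is named they are given in electronic energy, in the gas phase, at B3LYP-D3(BJ)/def2-SVP. For the bonds, by bond order is meant the Wiberg bond order in the IAO basis, by charge the IAO charge.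

The things to look at on the reactant side of the path are the two contacts between the partners and the bond that holds H2 on C2: 25% into the stretch of the path in which the bonds change, the electronic energy at B3LYP-D3(BJ)/def2-SVP in the gas phase stands at 29.9 kcal/mol above the complex of the two partners; C9-H2 is 1.88 Å long (bond order 0.07), C7-C2 is 2.12 Å long (0.19), C2-H2 is 1.10 Å long (0.84). Where does the summit of the path stand? According to the calculation, the transition state comes at 57% of the stretch of the path in which the bonds change. The bonds there can be set against one another in one respect: at the transition state, C7-C2 is further along than C9-H2. The energy profile tops out as a 43.3 kcal/mol barrier in electronic energy above the complex of the two partners at B3LYP-D3(BJ)/def2-SVP in the gas phase. Single-point refinement on the same geometries yields a 48.7 kcal/mol barrier in electronic energy above the complex of the two partners at ωB97M-V/def2-TZVP//B3LYP-D3(BJ)/def2-SVP in the gas phase. On the height, the blind forecast of 38.0 kcal/mol for the barrier in electronic energy above the complex of the two partners at B3LYP-D3(BJ)/def2-SVP in the gas phase lies 5.3 kcal/mol under the calculated value.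

What remains to inspect is the product end, where the same three distances can be read again: 99% into the stretch of the path in which the bonds change, the electronic energy at B3LYP-D3(BJ)/def2-SVP in the gas phase stands at 0.9 kcal/mol below the complex of the two partners; C9-H2 is 1.11 Å long (bond order 0.90), C7-C2 is 1.57 Å long (0.94), C2-H2 is 2.04 Å long (0.03).

The other questions concern the character of the path. As to the location of the saddle point, the blind forecast that the transition state would be late does not hold: judged by how far the bond changes have come, the transition state is central. The forecast that the path would run in two stages does not hold: the path has a single stage. Regarding the sequence of the two new bonds, the forecast that C7-C2 would change before C9-H2 along the path has the numbers leaning its way: they put C7-C2 ahead, though not by enough on every measure for a firm call.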